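Start with the groups at the reacting atoms, as the drawing has them: `CC(N)[N+:9](C)([O-:6])[C:2](C)(C)C>>CC(N)[N:9](C)[O:6][C:2](C)(C)C`. A carbon-oxygen bond forms and a carbon-nitrogen bond breaks: this step and the other members of its class, steps that start from one molecule, taken from a public data set and computed anew, share this pattern of bonds. Of a structure only the changing bonds, and which of them have an atom in common, decide on membership; 10 non-hydrogen atoms is the largest member's size.

The reactant is a tertiary amine oxide, and every bond in its drawing is a single bond. Its nitrogen, N9, carries four different groups: a methyl group, an aminoethyl group, the oxygen O6, and a tert-butyl group joined through its central carbon C2. N9 bears a formal positive charge and O6 a formal negative charge on the atom right beside it, which leaves the molecule as a whole neutral. O6 has N9 as its one neighbour. C2 holds three methyl groups besides N9, and no hydrogen. The aminoethyl group is joined to N9 through a carbon that holds one hydrogen, one methyl group and a primary amino group, which puts a second, uncharged nitrogen two bonds away from N9. The drawing gives no stereochemistry at N9 or at that neighbouring carbon.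

The two changing bonds have C2 in common: C2-N9 breaks and C2-O6 forms. N9 and O6 are bonded to each other from the start. In the product, an isomer of the reactant, C2 bears oxygen where it bore nitrogen, O6 has two neighbours, N9 and C2, and N9 has three groups. Neither atom carries a formal charge now.

B3LYP-D3(BJ)/def2-SVP, gas phase, for energies, geometries and harmonic frequencies alike; in this class one molecule passes through the saddle point, and both barriers count from the minimum at the reactant end of the path. No vibration is ever at rest; what all of them keep at absolute zero is the zero-point energy, and its change enters the barrier. This step's barrier goes from 50.9 kcal/mol in electronic energy to 48.3 kcal/mol with zero-point energy: by -2.6 kcal/mol. Over 137 counted steps of the class: a median correction of -2.1 kcal/mol, -2.7 kcal/mol to -0.9 kcal/mol for four in five; this step's correction lies inside that range. The rule to carry over: electronic barrier less 2.1 kcal/mol gives the barrier with zero-point energy, within 1.2 kcal/mol for at least four in five counted steps. 50.9 kcal/mol less 2.1 kcal/mol leaves 48.8 kcal/mol; computed: 48.3 kcal/mol; the gap, 0.5 kcal/mol, lies inside the margin.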